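`CS[C:6](=[S:2])[O:1][CH2:4][CH2:9]C(=O)C(F)(F)F`

Three groups sit on the carbon C6 of the reactant in `CS[C:6](=[S:2])[O:1][CH2:4][CH2:9]C(=O)C(F)(F)F>>CS[C:6]([SH:2])=[O:1].O=C(C(F)(F)F)[CH:9]=[CH2:4]`: a methylsulfanyl group, the doubly bonded sulfur S2 and the singly bonded oxygen O1. As drawn, from left to right, this step is a Chugaev elimination. The reactant `CS[C:6](=[S:2])[O:1][CH2:4][CH2:9]C(=O)C(F)(F)F` is a single molecule, and its chain runs on from O1 through two methylene carbons. The carbon C4 is bonded to O1 and bears two hydrogens. The carbon C9 is bonded to C4 and bears H9, a second hydrogen and a trifluoroacetyl group, so a ketone carbonyl stands directly on C9, and the carbonyl carbon carries the trifluoromethyl group. Along the chain as drawn, the atoms C9, C4, O1 and C6 separate the hydrogen H9 from S2. At the saddle point the reacting atoms S2, C6, O1, C4, C9 and H9 form a ring of six atoms. Of the six bonds that change, H9-S2 forms, and H9-C9 and C4-O1 break. The remaining three change their order as drawn. C6-S2 drops to a single bond and O1-C6 rises to a double bond, and with the former H9 now on S2 the fragment that keeps C6 is `CS[C:6](=[O:1])[SH:2]`, in which C6 bears the methylsulfanyl group, the carbonyl oxygen O1 and the thiol sulfur S2. C9-C4 rises to a double bond in the second product, `[CH2:4]=[CH:9]C(=O)C(F)(F)F`: C4 is a terminal methylene carbon, and C9 bears one hydrogen and the trifluoroacetyl group. Gas phase, electronic energies, barriers from the reactant at its lowest located minimum; the geometries come from B3LYP-D3(BJ)/def2-SVP. This step's barrier reads 39.8 kcal/mol at M06-2X/def2-TZVP and 38.6 kcal/mol at ωB97M-V/def2-TZVP, a move by -1.2 kcal/mol. Among the 94 steps of its class computed alike the median move is -1.6 kcal/mol; between -2.0 kcal/mol and -1.1 kcal/mol lie eight of ten: this step lies inside that span. In eight of ten or more of these steps the class's median, added to the barrier at M06-2X/def2-TZVP, gave the barrier at ωB97M-V/def2-TZVP to within 0.5 kcal/mol: on a next step of the class computed alike allow for that much. For this step the sum is 38.2 kcal/mol and the barrier at ωB97M-V/def2-TZVP 38.6 kcal/mol: 0.4 kcal/mol apart, within the allowance; with nothing added the two barriers lie 1.2 kcal/mol apart; this step is itself among the 94 steps counted.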